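Problem: for the rearrangement `C=[CH:5][O:9]/[C:8](N)=[CH:6]\C>>C=[CH:5][CH:6](C)[C:8](N)=[O:9]`, in which a vinyl group changes its place within one molecule, how high is the barrier, and how long are the breaking bond C5-O9 and the forming bond C6-C5 at the transition state? The convention for the answer is this: what follows is electronic energy at B3LYP-D3/TZVP in the gas phase wherever nothing else is named, with each barrier counted from the reactant as the data set optimised it on its own. The RGD1 data set reports no path followed from this saddle point at a DFT level; it assigned the saddle point to this reaction with a trained classifier; the energies, at B3LYP-D3/TZVP, are the set's own, and the bond orders and charges are ours, at B3LYP-D3(BJ)/def2-SVP on the set's geometries. The data set lists this step in the opposite direction: the side told here as the reactant is the one that it lists as the product, and the barrier told here is counted from the data set's own energies of the saddle point and of that side.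

Solution. Read the two drawn structures side by side. In the reactant `C=[CH:5][O:9]/[C:8](N)=[CH:6]\C` the vinyl carbon C5 is bonded to the oxygen O9, O9 is bonded to C8, and C8 carries the amino group and a double bond to C6, which bears a methyl group. In the product `C=[CH:5][CH:6](C)[C:8](N)=[O:9]` the same vinyl carbon is bonded to C6, and C8 has become the carbon of an amide carbonyl. Four bonds therefore change. C5-O9 breaks. C6-C5 forms. C6-C8 drops to a single bond. C8-O9 rises to a double bond. The vinyl group is drawn with its own double bond to the terminal methylene on both sides. The four reacting atoms C5, O9, C8 and C6 close a ring of four atoms at the transition state, so the vinyl carbon shifts from one end of a three-atom chain to the other.

What would one say about the barrier from the structures alone? The forecaster reasoned that a thermal shift of a carbon group around a four-membered ring has an unfavourable orbital topology, and it reasoned that the vinyl group could not easily adopt a geometry that would relieve this. The forecaster thought that the amino group would help by pushing electron density toward C6 and by stabilising positive character at C8. The forecaster concluded that the bonding at the saddle point would be weak and spread over four centres, and that the barrier should therefore be high despite the pull of the new amide. The calculation gives a barrier in electronic energy at B3LYP-D3/TZVP in the gas phase (above the reactant as the data set optimised it on its own) that comes to 51.7 kcal/mol. On the barrier: the blind forecast of 42.0 kcal/mol for the barrier in electronic energy at B3LYP-D3/TZVP in the gas phase (above the reactant as the data set optimised it on its own) came out 9.7 kcal/mol too low.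

The two sides of the step come next. The calculation gives a -33.4 kcal/mol reaction energy in electronic energy at B3LYP-D3/TZVP in the gas phase (between the molecules of the two sides, each as the data set optimised it on its own). For the back reaction it gives a reverse barrier of 85.1 kcal/mol in electronic energy at B3LYP-D3/TZVP in the gas phase (above the product as the data set optimised it on its own).

How long are the two bonds at the saddle point? The forecaster expected a late transition state with both bonds much stretched. It reasoned that the new carbon-carbon bond would be less developed than the old carbon-oxygen bond was broken, so that C6-C5 should be the longer of the two. The calculated geometry shows C5-O9 at 1.66 Å and C6-C5 at 2.00 Å at the transition state. On the breaking bond: the forecast of 2.00 Å for C5-O9 came out 0.34 Å too long. On the forming bond: the forecast of 2.15 Å for C6-C5 came out 0.15 Å too long, which counts as a hit.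

How much bonding is there in the four-membered ring? For the terms used: charges are IAO charges and bond orders are Wiberg bond orders in the IAO basis, at B3LYP-D3(BJ)/def2-SVP on the data set's geometries. The saddle point has C5-O9 with a bond order of 0.61 at the transition state and C6-C5 with a bond order of 0.50. The other two ring bonds are C6-C8 with a bond order of 1.16 and C8-O9 with a bond order of 1.31. On how far each has come: C5-O9 has made 41% of its change in bond order, and C6-C5 has made 50% of its change in bond order. By this measure, the forecaster's guess that the new bond would be less developed than the old bond was broken did not hold. On the position of the saddle point between the two sides: the transition state is central. The charges there are C5 with a charge of 0.06 e at the transition state, C6 with a charge of -0.30 e and O9 with a charge of -0.37 e.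

The answer: a barrier of 51.7 kcal/mol in electronic energy at B3LYP-D3/TZVP in the gas phase (above the reactant as the data set optimised it on its own); C5-O9 at 1.66 Å and C6-C5 at 2.00 Å at the transition state.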